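Both diazo compounds, `CC[C:9](C)=[N+:8]=[N-:1]` and `COC(=O)[C:9](C)=[N+:8]=[N-:1]`, carry a methyl group on the diazo carbon C9, and both meet the same alkyne, `[CH:7]#[C:2]C(F)(F)F`. The second group on C9 is what varies: ethyl in one member, methoxycarbonyl in the other. The terminal alkyne carbon C7 bears a hydrogen, and its neighbour C2 bears the trifluoromethyl group. Two bonds form, C9-C7 and N1-C2, and they close a ring of five atoms, with N8 between C9 and N1. The group that varies sits directly on C9, an atom that gains a bond.

What should that group do to the barrier? The forecaster reasoned that ethyl would raise the filled orbital of the dipole and make C9 more nucleophilic. It reasoned that the ester group would pull the charge at C9 into its carbonyl and stabilize the dipole in its ground state. The forecaster argued that pairing such a dipole with the electron-poor alkyne should raise the barrier. The forecaster expected the ethyl member to have the lower barrier and guessed a size for the gap.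

How high are the two barriers? Energies are given in electronic energy at ωB97M-V/def2-TZVP//B3LYP-D3(BJ)/def2-SVP in the gas phase, unless something else is named, and a barrier is counted from the separated molecules. The blind forecast that the ethyl member would have the lower barrier holds: the barrier in electronic energy above the separated molecules at ωB97M-V/def2-TZVP//B3LYP-D3(BJ)/def2-SVP in the gas phase for the methoxycarbonyl member, 12.6 kcal/mol, is higher than that for the ethyl member, 5.8 kcal/mol. Between the two members, the barrier in electronic energy above the separated molecules at ωB97M-V/def2-TZVP//B3LYP-D3(BJ)/def2-SVP in the gas phase of the ethyl member lies 6.8 kcal/mol below that of the methoxycarbonyl member. The blind forecast of 4.0 kcal/mol for the gap by which the ethyl member would lie below the other, both barriers taken in electronic energy above the separated molecules at ωB97M-V/def2-TZVP//B3LYP-D3(BJ)/def2-SVP in the gas phase, came out 2.8 kcal/mol too small. The barrier in electronic energy above the separated molecules at B3LYP-D3(BJ)/def2-SVP in the gas phase for the ethyl member, 3.2 kcal/mol, is lower than that for the methoxycarbonyl member, 9.6 kcal/mol.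

Now the transition states, taken bond by bond. The varied group stands on C9, and C9-C7 is the new bond at that atom. C9-C7 at the transition state of the ethyl member, 2.26 Å, is longer than that bond at the transition state of the methoxycarbonyl member, 2.21 Å. N1-C2 joins the terminal nitrogen to the alkyne carbon that bears the trifluoromethyl group. N1-C2 at the transition state of the methoxycarbonyl member, 2.29 Å, is shorter than that bond at the transition state of the ethyl member, 2.41 Å.

How far have the two new bonds come at these points? The bond orders are of Wiberg's kind, in the IAO basis, at B3LYP-D3(BJ)/def2-SVP. The mean share of their change in bond order that the two forming bonds have made at the transition state of the methoxycarbonyl member, 27%, and that at the transition state of the ethyl member, 22%, are about the same, and the transition state is early in both members. How evenly do they form? The synchronicity at the transition state of the methoxycarbonyl member, 0.86, is larger than that at the transition state of the ethyl member, 0.79.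

Where does each member end? C9 becomes a ring carbon of `CC[C@@]1(C)C=C(C(F)(F)F)N=N1` in the ethyl member and of `COC(=O)[C@@]1(C)C=C(C(F)(F)F)N=N1` in the methoxycarbonyl member, with its methyl group and the varied group both on it. The reaction energy in electronic energy between the separate, relaxed molecules of the two sides at ωB97M-V/def2-TZVP//B3LYP-D3(BJ)/def2-SVP in the gas phase for the ethyl member, -65.2 kcal/mol, is lower than that for the methoxycarbonyl member, -53.1 kcal/mol.

Does the N1-C2 distance at the transition state go along with the barrier here?

In this pair the lower barrier in electronic energy above the separated molecules at ωB97M-V/def2-TZVP//B3LYP-D3(BJ)/def2-SVP in the gas phase goes with the longer N1-C2 distance at the transition state.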